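Notes on this one, starting with the groups on the reacting atoms as drawn: `C[C:1]#[N+:9][CH-:7][C:6](CC#N)=[CH2:3]>>C[C:1]1=[N:9][CH:7]=[C:6](CC#N)[CH2:3]1`. On the left, C1 carries a methyl group, and its other neighbour is N9. C7 carries one hydrogen, C3 is a methylene end with two hydrogens, and C6 carries a cyanomethyl group, whose methylene stands between C6 and the cyano group. N9 has C1 and C7 as its two neighbours. As drawn, from left to right, this step is a 1,5-electrocyclisation of a C-vinyl nitrile ylide.

Now the reactant as a whole, `[CH2:3]=[C:6]([CH-:7][N+:9]#[C:1]C)CC#N`. It is an open chain of five reacting atoms, in the order C1, N9, C7, C6, C3. C1-N9 is drawn as a triple bond, C7-N9 as a single bond, C7-C6 as a single bond and C6-C3 as a double bond. The formal charges stand next to each other: plus on N9, minus on C7.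

The product is `CC1=NC=C(CC#N)C1`. It is a five-membered ring of four carbons and one nitrogen, with no formal charges as drawn.

Going from left to right, the two ends of the chain meet: C1-C3 forms, and this is the one new bond of the step. No bond breaks. C6-C3 drops to a single bond, and C7-C6 rises to a double bond. C1-N9 goes from triple to double as drawn. C7-N9 is drawn single on both sides of the arrow.

In the product, C1 still bears its methyl group and now has C3 as a neighbour; C6 still bears the cyanomethyl group, and C7 still has its one hydrogen. C3 keeps its two hydrogens and stands in the ring as the methylene between C1 and C6. No hydrogen moves in this step. The cyano group stays as it was, outside the ring, attached through its methylene to C6.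

How far along the path from the open chain to the ring does the saddle point lie?

A bond's progress is the share made of its change in Wiberg bond order from end to end of the path; the energies, electronic, in the gas phase, at B3LYP-D3(BJ)/def2-SVP, count from the minimum at the reactant end of the path. 13.3 kcal/mol up to the saddle point, -42.0 kcal/mol from end to end of the path. The saddle point in numbers: C1-C3 2.45 Å (bond order 0.32). The 66 steps of its class, computed alike, have a median of 25% for how far the forming bond has come at the saddle point, and eight of ten lie between 24% and 25%; here it is 25%: this step lies at the upper edge of that span, within a point of its end. Up to a reaction energy of -42.9 kcal/mol, their median, these steps make up the more downhill half, with saddle points at a median of 24%; the other half at 25%: within a point of each other: in this class the two halves do not part; this step is of the less downhill half. Beside two other classes computed alike, from the most downhill on, each with its median reaction energy and the median of how far the bonds have come at its saddle points: this step's own class, 66 steps: -42.9 kcal/mol, 25%; 216 steps of the kind a four-electron ring opening of a 2H-oxete: -27.6 kcal/mol, 48%; 36 steps of the kind a [2+2] cycloreversion of a beta-lactam to an alkene and an isocyanate: +13.8 kcal/mol, 66%. Within one point of the median of this step's class: there lie eight of ten or more of its steps, and so much a next step of the class has to allow for. B3LYP-D3(BJ)/def2-SVP puts this step's reaction energy too high: on the same geometries ωB97M-V/def2-TZVP gives -51.0 kcal/mol. At ωB97M-V/def2-TZVP the median reaction energy for this step's class would be about -51 kcal/mol in place of -42.9 kcal/mol.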